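Two bonds have to be made in `C=CC[N:4]=[N+:6]=[N-:3].C[C:9](C)=[CH2:5]>>C=CC[N:4]1[N:6]=[N:3][CH2:5][C:9]1(C)C`: N4-C9 and N3-C5. Nothing has to be broken outright. N4-N6 and C9-C5 are drawn double in the reactants, and each drops to a single bond in the product.

Take the partners one at a time. `C=CC[N:4]=[N+:6]=[N-:3]` is allyl azide, a chain of three nitrogens: N4 is bound to the allyl carbon, N6 stands in the middle and N3 is the free end. As drawn, N6 carries a formal plus charge and N3 a formal minus. `[CH2:5]=[C:9](C)C` is isobutene: C9 carries two methyl groups and C5 is the bare methylene end of the double bond.

Anyone sketching this pairs the two ends of the nitrogen chain with the two alkene carbons, and the labels say which way round it goes. N4, the nitrogen with the allyl group, goes onto C9, the carbon with the two methyls. N3, the free end, goes onto C5.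

The product `C=CC[N:4]1[N:6]=[N:3][CH2:5][C:9]1(C)C` is a five-membered ring of N4, N6, N3, C5 and C9. In that ring N4 carries the allyl group, C9 keeps its two methyl groups, and C5 is a ring methylene between C9 and N3. N6-N3 is drawn double on both sides of the arrow, and the formal charges of the azide are gone from the drawing. N4-C9 and N3-C5 form in the same step, and at the saddle point the reacting atoms make a ring of five atoms.

How high is that saddle point?

Each number in a solvent rests on single points at the gas-phase geometries, in electronic energy at B3LYP-D3(BJ)/def2-SVP, and is set against the gas phase; the barrier is counted from the complex of the two partners; up to 0.5 kcal/mol counts as about the same.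

The calculation gives this cycloaddition a barrier of 19.6 kcal/mol in the gas phase.

In the drawn ring, N6 is bonded to both N4 and N3.

For acetonitrile, the conductor-like model leaves the barrier unchanged to the tenth of a kcal/mol; SMD lowers it by 0.6 kcal/mol: the first counts as about the same as in the gas phase.

For toluene, the conductor-like model leaves the barrier unchanged to the tenth of a kcal/mol; SMD lowers it by 0.6 kcal/mol: the first counts as about the same as in the gas phase.

Acetonitrile and toluene leave the barrier about where the other does, 0.0 kcal/mol apart, both in the conductor-like model.

The double bond of the allyl group appears on both sides of the arrow, and its carbons carry no label.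

The charges are IAO charges.

The labelled atoms are the three azide nitrogens N4, N6 and N3 and the two alkene carbons C9 and C5, and the bonds that change at them are N4-C9, N3-C5, N4-N6, C9-C5 and N6-N3.

Signs aside, the labelled atoms bear 0.22 e less charge at the transition state than at the reactant end of the path.

In every 100 steps computed alike whose labelled atoms bear over 0.10 e less charge, signs aside, at the transition state, acetonitrile in the conductor-like model lowers the barrier in 31, raises it in 33 and leaves it about the same in 36: this step belongs to the 36 with about the same barrier; in SMD acetonitrile lowers this step's barrier.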